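We begin with what the forecaster thought on seeing two structures and nothing else, so let us put the step on the board as drawn: `[N-:4]=[N+:1]=[O:7].CCC(=O)/[CH:2]=[CH:6]/C>>CCC(=O)[C@@H:2]1[O:7][N:1]=[N:4][C@H:6]1C`. As drawn, from left to right, this step is a 1,3-dipolar cycloaddition of nitrous oxide to an alkene. Partner A is `[N-:4]=[N+:1]=[O:7]`, which bears N1, N4 and O7, and partner B is `C/[CH:6]=[CH:2]/C(=O)CC`, which bears C2 and C6.

The forecaster thought this would be a hard step. It reasoned that the strong internal bonding of the dipole would cost a great deal before the new bonds paid back anything. The forecaster judged that the ketone should do little to help, since the dipole would be only weakly nucleophilic.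

Before we follow the forecaster further, let us read the drawing together. N4 carries the formal negative charge, N1 carries the formal positive charge, and O7 closes the chain at the other end. In the second molecule C2 and C6 share the double bond. C2 bears the ketone carbonyl and C6 bears a methyl group. Two new bonds must form, O7-C2 and N4-C6. O7-N1 drops to a single bond, and C2-C6 drops to a single bond. The product is a five-membered ring of C2, O7, N1, N4 and C6.

Now back to the forecaster, who had to decide how the two ends of the dipole would share the work. The forecaster reasoned, probably mistakenly, that N4 would be the nucleophilic end of the dipole; in nitrous oxide that end is usually taken to be the oxygen. By the same reasoning it thought O7 would be weakly electrophilic and a poor partner for bond formation, though the electrophilic end is probably N4. The forecaster argued that the ketone would leave the alkene electron-poor, and that C6 would be its more electrophilic carbon. The forecaster concluded that the transition state should be uneven, with N4-C6 the shorter forming bond and O7-C2 still long. It also reasoned that a hard step with a modestly exothermic ring closure should give a central transition state, neither early nor extremely late.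

Those are the forecaster's thoughts, and now we can turn to the calculation and take the questions one at a time. It locates a saddle point with a single imaginary frequency of 483i cm-1, and the path runs in one stage.

Let us look at the oxygen end of the ring. Here the closed ring has an O7-C2 distance of 1.43 Å at the product end of the path, and the saddle point has an O7-C2 distance of 2.11 Å at the transition state. The forecast of 2.30 Å for O7-C2 was 0.19 Å too long.

Now we move across the board to the nitrogen end. The closed ring has an N4-C6 distance of 1.48 Å at the product end of the path, and the saddle point has an N4-C6 distance of 1.92 Å at the transition state. The forecast of 2.05 Å for N4-C6 was 0.13 Å too long, which counts as a hit.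

We come to the energies, and the level is ωB97M-V/def2-TZVP//B3LYP-D3(BJ)/def2-SVP in the gas phase, the energies are given in electronic energy and a barrier is counted from the separated molecules, unless something else is named. The ring closure as a whole comes with a -10.3 kcal/mol reaction energy at ωB97M-V/def2-TZVP//B3LYP-D3(BJ)/def2-SVP in the gas phase, in electronic energy, between the separate, relaxed molecules of the two sides.

Where do the frontier orbitals of the two molecules lie? Partner A has the HOMO of partner A at -9.4 eV at B3LYP-D3(BJ)/def2-SVP and the LUMO of partner A at -0.5 eV at B3LYP-D3(BJ)/def2-SVP. Partner B has the HOMO of partner B at -6.7 eV at B3LYP-D3(BJ)/def2-SVP and the LUMO of partner B at -1.4 eV at B3LYP-D3(BJ)/def2-SVP. Between the two molecules, the gap from the HOMO of partner B to the LUMO of partner A at B3LYP-D3(BJ)/def2-SVP, 6.2 eV, is smaller than the gap from the HOMO of partner A to the LUMO of partner B at B3LYP-D3(BJ)/def2-SVP, 8.0 eV.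

What does it cost the two partners to take up their shapes at the saddle point? Here the electronic distortion energy of partner B at B3LYP-D3(BJ)/def2-SVP in the gas phase, 9.9 kcal/mol, is smaller than that of partner A, 35.7 kcal/mol. Against that cost we write an electronic interaction energy of -21.9 kcal/mol between the two distorted partners at the transition state at B3LYP-D3(BJ)/def2-SVP in the gas phase.

How high does the climb come out? With the saddle point and the minima on both sides kept as optimised at B3LYP-D3(BJ)/def2-SVP, the barrier in electronic energy above the separated molecules in the gas phase comes to 23.8 kcal/mol at B3LYP-D3(BJ)/def2-SVP, 21.7 kcal/mol at B3LYP-D3(BJ)/6-31G(d), 26.5 kcal/mol at M06-2X/6-31G(d), 26.4 kcal/mol at PBE0-D3(BJ)/def2-TZVP and 29.0 kcal/mol at ωB97M-V/def2-TZVP. The blind forecast of 29.0 kcal/mol for the barrier in electronic energy above the separated molecules at ωB97M-V/def2-TZVP//B3LYP-D3(BJ)/def2-SVP in the gas phase was exactly right, which counts as a hit.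

That leaves the look of the saddle point, and for this we need the bonds themselves. Charges are IAO charges and bond orders are Wiberg bond orders in the IAO basis, at B3LYP-D3(BJ)/def2-SVP. The two forming bonds stand at a bond order of 0.32 for O7-C2 at the transition state and a bond order of 0.48 for N4-C6. Among the bonds already present in the two molecules, we read a bond order of 1.39 for O7-N1, a bond order of 1.40 for C2-C6 and a bond order of 2.06 for N4-N1.

How far has each forming bond come? O7-C2 has covered 34% of the way to its product bond order, and N4-C6 has covered 50% of the way to its product bond order. N4-C6 is further along than O7-C2 at the transition state. Turning to the vibration at the saddle point, O7-C2 makes up 34% of the stretching of the two forming bonds in the imaginary mode, and N4-C6 makes up 66% of the stretching of the two forming bonds in the imaginary mode. On average the two forming bonds stand at 42% of their change in bond order at the transition state. The blind forecast that the transition state would be central holds: the saddle point is central.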